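`C[N+:8](C)([O-:6])[CH2:5]/[CH:2]=[CH:4]/c1ccco1`

In the reactant, N8 carries two methyl groups, O6 and the methylene carbon C5; N8 bears the formal positive charge and O6 the formal negative one. C5 is joined to C2, and C2 is joined by a double bond, drawn trans, to C4. C4 bears one hydrogen and a furan ring, attached through the ring carbon next to the ring oxygen. The reaction as drawn is `C[N+:8](C)([O-:6])[CH2:5]/[CH:2]=[CH:4]/c1ccco1>>C[N:8](C)[O:6][C@@H:4](c1ccco1)[CH:2]=[CH2:5]`. As drawn, from left to right, this step is a [2,3]-Meisenheimer rearrangement of an allylic amine oxide. The atoms O6, N8, C5, C2 and C4 make up a chain of five atoms, with O6 at one end and C4 at the other. The new bond C4-O6 joins the two ends of that chain, and C5-N8 breaks. C2-C5 rises to a double bond, and C4-C2 drops to a single bond. In the product, `[CH2:5]=[CH:2][C@@H:4]([O:6][N:8](C)C)c1ccco1`, the formal charges are absent: N8 is a neutral amine nitrogen bonded to O6, C4 is a stereocentre bearing O6, and C5 is the terminal methylene end of a new vinyl group on C4. One level throughout, B3LYP-D3(BJ)/def2-SVP, gas phase, geometries and harmonic frequencies included; in this class one molecule passes through the saddle point; each barrier is taken from the reactant at its lowest located minimum. No vibration is ever at rest; what all of them keep at absolute zero is the zero-point energy, and its change enters the barrier. For this step the calculation gives 9.8 kcal/mol in electronic energy and 7.9 kcal/mol with zero-point energy: its correction is -1.9 kcal/mol. 91 steps of the class are counted: their median correction is -1.5 kcal/mol, and four of five run from -1.9 kcal/mol to -0.9 kcal/mol; this step's correction lies at the lower end of that range. The electronic barrier of a further step, lowered by 1.5 kcal/mol, estimates the barrier with zero-point energy; the margin, 0.6 kcal/mol, was enough for at least four in five counted steps. What the median correction gives here, 8.3 kcal/mol, misses the computed 7.9 kcal/mol by 0.4 kcal/mol: inside the margin. B3LYP-D3(BJ)/def2-SVP puts this step's electronic barrier too low: on the same geometries ωB97M-V/def2-TZVP gives 21.4 kcal/mol.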